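I start from the bonds in `C[C:4](C)=[O+:8][O-:2].CC(=O)OCC[NH2:3]>>CC(=O)OCC[NH:3][C:4](C)(C)[O:8][OH:2]`. C4-N3 forms. O2-H3 forms. N3-H3 breaks. The step drawn here, read from left to right, is an addition of an N-H bond across a carbonyl oxide. Partner A is `C[C:4](C)=[O+:8][O-:2]`, which bears O2, C4 and O8, and partner B is `CC(=O)OCC[NH2:3]`, which bears N3 and H3.

Now I read the surroundings of the reacting atoms. C4 carries two methyl groups and a double bond to O8. O8 bears the formal plus charge and O2, bonded to it, the formal minus. N3 carries two hydrogens, H3 among them, and a two-carbon chain leads from N3 to the ester group. In the product, O8 links C4 to O2, and C4-O8 drops to a single bond. H3 ends up on O2.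

That leaves me three questions. Does N3 reach C4 before H3 reaches O2? Which partner gives electrons? What does it cost to bend each partner into shape?

I go to the saddle point. It has lengths of 2.07 Å for C4-N3 and 1.78 Å for O2-H3 and 1.05 Å for N3-H3 at the transition state. Partner B brings in N3-H3 measuring 1.03 Å at the reactant end of the path. The product has C4-N3 measuring 1.45 Å at the product end of the path and O2-H3 measuring 0.98 Å.

Now I need a measure of progress. Charges are IAO charges and bond orders are Wiberg bond orders in the IAO basis, at B3LYP-D3(BJ)/def2-SVP. I take the three bonds one at a time. C4-N3 stands at 34% of its change in bond order at the transition state. O2-H3 stands at 9% of its change in bond order, and N3-H3 stands at 10% of its change in bond order. Which bond changes ahead of the others? Along the path C4-N3 changes before O2-H3, and along the path O2-H3 and N3-H3 change together. The bond from C4 to O8 shows a bond order of 1.34 for C4-O8 at the transition state. Where on the path am I? This is an early transition state. The path runs in one stage.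

Next, the electrons. Partner B has given up 0.18 e of charge at the transition state. N3 holds -0.57 e on N3 at the reactant end of the path, then -0.44 e on N3 at the transition state. On the orbitals, the gap from the HOMO of partner B to the LUMO of partner A at B3LYP-D3(BJ)/def2-SVP, 4.8 eV, is smaller than the gap from the HOMO of partner A to the LUMO of partner B at B3LYP-D3(BJ)/def2-SVP, 6.1 eV.

Now I turn to energies. What follows is electronic energy at ωB97M-V/def2-TZVP on geometries from B3LYP-D3(BJ)/def2-SVP in the gas phase, with each barrier counted from the separated molecules, wherever nothing else is named. For the bending, the electronic distortion energy of partner B at B3LYP-D3(BJ)/def2-SVP in the gas phase, 2.9 kcal/mol, is smaller than that of partner A, 14.6 kcal/mol. Against that cost stands an electronic interaction energy of -27.2 kcal/mol between the two distorted partners at the transition state at B3LYP-D3(BJ)/def2-SVP in the gas phase.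

How high is the barrier? The calculation gives a barrier of 5.9 kcal/mol at ωB97M-V/def2-TZVP//B3LYP-D3(BJ)/def2-SVP in the gas phase, in electronic energy, above the complex of the two partners. My second figure for this saddle point is a barrier of -5.5 kcal/mol at ωB97M-V/def2-TZVP//B3LYP-D3(BJ)/def2-SVP in the gas phase, in electronic energy, above the separated molecules. The minus sign means that the saddle point lies below the separated molecules, which first bind to a complex 11.4 kcal/mol below them.

Where does the step end? It ends with a -44.1 kcal/mol reaction energy at ωB97M-V/def2-TZVP//B3LYP-D3(BJ)/def2-SVP in the gas phase, in electronic energy, between the separate, relaxed molecules of the two sides.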